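`N[CH:9]=[O:8].C[C:3](=O)[C:2](N)=O`

C9-C2 forms, C3-O8 forms and C3-C2 breaks in `N[CH:9]=[O:8].C[C:3](=O)[C:2](N)=O>>C[C:3](=O)[O:8][CH:9](N)[C:2](N)=O`. This step is classed by the bonds that change in it: a carbon-carbon bond forms, a carbon-oxygen bond forms, a carbon-carbon bond breaks and a carbon-oxygen double bond becomes a single bond; the other members are steps that start from two molecules, taken from a public data set and computed anew, that share this pattern. Of a structure only the changing bonds, and which of them have an atom in common, decide on membership; 10 non-hydrogen atoms is the largest member's size. One reactant is formamide, in which C9 carries one hydrogen and an amino group and is doubly bonded to O8. The other is pyruvamide, a chain with two adjacent carbonyl carbons. Of these, C3 is the ketone carbon, with a methyl group and a doubly bonded oxygen, and C2 is the amide carbon, with its own doubly bonded oxygen and an amino group. The two carbons of the bond that is lost go to the two ends of the carbonyl group of formamide: C2 to C9 and C3 to O8. C9-O8 drops to a single bond. At the saddle point the reacting atoms C2, C3, O8 and C9 form a ring of four atoms. The product is an acetate ester with a new carbon-carbon bond to the amide carbon and a new ester linkage through O8. C9 now bears a hydrogen, an amino group, O8 and C2, and C3 bears O8 in place of C2. Barriers from the separated molecules, in electronic energy, in the gas phase, on geometries optimised at B3LYP-D3(BJ)/def2-SVP. 57.5 kcal/mol at B3LYP/def2-SVP, 51.7 kcal/mol at B3LYP-D3(BJ)/def2-SVP: this step's barrier moves by -5.8 kcal/mol between the two. Among the 73 steps of its class computed alike the median move is -5.4 kcal/mol; between -7.3 kcal/mol and -4.3 kcal/mol lie eight of ten: this step lies inside that span. To estimate the barrier at B3LYP-D3(BJ)/def2-SVP of a next step computed alike, take its barrier at B3LYP/def2-SVP, add the median of the class and keep 1.9 kcal/mol as allowance; eight of ten or more of the counted steps lay inside. Taken as it is, this step's barrier at B3LYP/def2-SVP misses the one at B3LYP-D3(BJ)/def2-SVP by 5.8 kcal/mol; the class's median added gives a sum of 52.1 kcal/mol, 0.4 kcal/mol away: within the allowance. This step is itself among the 73 steps counted.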